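`C[B:7](C)[CH2:3]/[CH:5]=[CH:1]/c1ccccc1F`

Reading the drawing first. B7 carries two methyl groups and sits on C3, a methylene carbon. C3 is joined to C5, a carbon with one hydrogen, and C5 is double-bonded to C1. C1 has one hydrogen and the aryl ring, a phenyl with fluorine ortho to the point of attachment. So the boron and the ring start at opposite ends of a three-carbon chain. The step as drawn: `C[B:7](C)[CH2:3]/[CH:5]=[CH:1]/c1ccccc1F>>C[B:7](C)[C@@H:1](c1ccccc1F)[CH:5]=[CH2:3]`. As drawn, from left to right, this step is a 1,3-borotropic shift of an allylboron compound. On the right, B7 still holds both methyl groups but now sits on C1, next to the ring, and C3 has become the methylene end of a terminal alkene. B7-C1 forms and B7-C3 breaks. C3-C5 rises to a double bond and C5-C1 drops to a single bond.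

Now what one would expect from these structures alone. The forecaster pictured B7 bridging C1 and C3, with both partial bonds present at once. It reasoned that no intermediate would form, and that the path would run in one stage. The forecaster argued that the two bond changes were coupled through the allyl pi system, so they should progress in step. The forecaster reasoned that the conjugation of the double bond with the ring would be lost on the way across. The product should therefore be uphill, and the transition state should be late. The forecaster judged a boron with two methyl groups to be a good migrating group. It concluded that the barrier would be a balance between this ease of migration and the lost conjugation.

On to the path. What follows is electronic energy at B3LYP-D3(BJ)/def2-SVP in the gas phase wherever nothing else is named, with each barrier counted from the minimum at the reactant end of the path. By bond order is meant the Wiberg bond order in the IAO basis, by charge the IAO charge.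

Bonds to watch on the climb are B7-C1 and B7-C3: at 49% of the stretch of the path in which the bonds change the electronic energy at B3LYP-D3(BJ)/def2-SVP in the gas phase is 12.9 kcal/mol above the minimum at the reactant end of the path, with B7-C1 at 2.05 Å (bond order 0.36), B7-C3 at 1.69 Å (0.74). Where does the transition state lie? The transition state comes at 64% of the stretch of the path in which the bonds change. On its character, the blind forecast that the transition state would be late does not hold: the two forming and breaking bonds have made 58% of their change in bond order at the transition state, on average: by that measure (under 40% early, over 60% late) it is central; where it lies on the way, in per cent of the stretch, is another measure. Do B7-C1 and B7-C3 change together or one after the other? The blind forecast that the two bonds would change together along the path is left without a verdict here. What shape does the path take overall? The forecast that the path would run in one stage holds: along the path the bonds change in one stage.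

How high is the top? The calculation gives a barrier in electronic energy above the minimum at the reactant end of the path at ωB97M-V/def2-TZVP//B3LYP-D3(BJ)/def2-SVP in the gas phase that comes to 12.9 kcal/mol. The path's own profile has a barrier in electronic energy above the minimum at the reactant end of the path at B3LYP-D3(BJ)/def2-SVP in the gas phase that comes to 16.1 kcal/mol. The blind forecast of 14.0 kcal/mol for the barrier in electronic energy above the minimum at the reactant end of the path at B3LYP-D3(BJ)/def2-SVP in the gas phase was 2.1 kcal/mol too low.

Back to B7-C1 and B7-C3 on the other side of the top: at 98% of the stretch of the path in which the bonds change the electronic energy at B3LYP-D3(BJ)/def2-SVP in the gas phase is 7.8 kcal/mol above the minimum at the reactant end of the path, with B7-C1 at 1.61 Å (bond order 0.88), B7-C3 at 2.71 Å (0.11). The point at 98% of that stretch is not the path's end: its energy stands 5.0 kcal/mol above the minimum at the product end of the path. The step has a reaction energy of 2.8 kcal/mol in electronic energy between the minima at the two ends of the path at B3LYP-D3(BJ)/def2-SVP in the gas phase.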